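`C/[N+:3]([CH2-:5])=[CH:7]/C.C[C:4]#[C:6]c1ccoc1`

The reacting atoms form a ring of five atoms at the transition state: C5, N3 and C7 from one molecule, C4 and C6 from the other. Those atoms sit in `C/[N+:3]([CH2-:5])=[CH:7]/C` and `C[C:4]#[C:6]c1ccoc1`. On the nitrogen side, N3 carries a methyl group and is joined to the methylene end C5 and, by a double bond, to C7, which bears a methyl group of its own. N3 has the formal positive charge, C5 the formal negative charge. On the alkyne side, C4 and C6 are joined by a triple bond; C4 carries a methyl group and C6 a furan ring.

C5 and C7 each have to bond to one alkyne carbon. Two pairings exist. Path 2 joins C7 to C6 and C5 to C4: `C/[N+:3]([CH2-:5])=[CH:7]/C.C[C:4]#[C:6]c1ccoc1>>C[N:3]1[CH2:5][C:4](C)=[C:6](c2ccoc2)[C@H:7]1C`. The carbon with the furan ring ends up next to C7 in the ring, and the methyl-bearing C4 next to the methylene C5. Path 1 joins C7 to C4 and C5 to C6: `C/[N+:3]([CH2-:5])=[CH:7]/C.C[C:4]#[C:6]c1ccoc1>>C[N:3]1[CH2:5][C:6](c2ccoc2)=[C:4](C)[C@@H:7]1C`. Here the carbon with the furan ring is joined to the methylene C5, and C4 to C7. The products, `C[C:4]1=[C:6](c2ccoc2)[C@@H:7](C)[N:3](C)[CH2:5]1` and `C[C:4]1=[C:6](c2ccoc2)[CH2:5][N:3](C)[C@H:7]1C`, are five-membered rings that differ in which substituent stands on which end of the ring double bond. In both paths two new bonds form, C7-N3 drops to a single bond and C6-C4 ends as a double bond.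

Open questions for later me: how far have the new bonds come at each transition state? How evenly do the two bonds of a path move? How high is each barrier, and what reaction energy goes with each product?

By bond order is meant the Wiberg bond order in the IAO basis, at B3LYP-D3(BJ)/def2-SVP. Path 2 next. Of its new bonds, C7-C6 has covered 18% of the way to its product bond order at the transition state of path 2, and C5-C4 has covered 26% of the way to its product bond order. Now the other pairing, with its new bonds C7-C4 and C5-C6: C7-C4 has covered 23% of the way to its product bond order at the transition state of path 1, and C5-C6 has covered 19% of the way to its product bond order.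

Energies now. What follows is electronic energy at ωB97M-V/def2-TZVP on geometries from B3LYP-D3(BJ)/def2-SVP in the gas phase, with each barrier counted from the separated molecules, wherever nothing else is named. How high are the two barriers? The barrier in electronic energy above the separated molecules at ωB97M-V/def2-TZVP//B3LYP-D3(BJ)/def2-SVP in the gas phase on path 2, 4.1 kcal/mol, and that on path 1, 4.2 kcal/mol, are about the same. Put as a gap, the barrier in electronic energy above the separated molecules at ωB97M-V/def2-TZVP//B3LYP-D3(BJ)/def2-SVP in the gas phase of path 1 and that of path 2 lie 0.1 kcal/mol apart, which counts as about the same. For the verdict, path 2 and path 1 lie too close to name a winner.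

Back to the transition states, one question at a time. How far has each pair of new bonds come overall? The mean share of their change in bond order that the two forming bonds have made at the transition state of path 2, 22%, and that at the transition state of path 1, 21%, are about the same. And where on the path do these structures stand? The transition state is early in both paths. How evenly do the two bonds of each path move? The synchronicity at the transition state of path 1, 0.91, is larger than that at the transition state of path 2, 0.83.

Then the two rings themselves, with their substituents swapped. The reaction energy in electronic energy between the separate, relaxed molecules of the two sides at ωB97M-V/def2-TZVP//B3LYP-D3(BJ)/def2-SVP in the gas phase on path 2, -83.9 kcal/mol, and that on path 1, -83.8 kcal/mol, are about the same.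

Last question: how do the barriers look with the method behind the geometries? The barrier in electronic energy above the separated molecules at B3LYP-D3(BJ)/def2-SVP in the gas phase on path 2, 0.9 kcal/mol, and that on path 1, 1.4 kcal/mol, are about the same.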